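Bonds to make and break, from `Cl[C:2]#[N+:3][O-:9].COc1ccc(C[C:7]#[CH:5])cc1>>COc1ccc(C[c:7]2[o:9][n:3][c:2](Cl)[cH:5]2)cc1`: C2-C5 and O9-C7 are new, and no bonded pair of atoms comes apart. The step drawn here, read from left to right, is a 1,3-dipolar cycloaddition of a nitrile oxide to an alkyne.

One reactant is the nitrile oxide itself: C2 is triple-bonded to N3, N3 carries the formal plus charge, and O9, bonded to N3, carries the formal minus charge. Its one substituent is a chlorine atom on C2. The other reactant is a terminal alkyne. C5 is the alkyne end and carries a hydrogen; C7 is the inner alkyne carbon and carries a methylene group, which links it to a benzene ring with a methoxy group para to that methylene.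

The product is one molecule, an isoxazole: a five-membered ring with oxygen and nitrogen adjacent, and no formal charges anywhere. The ring runs C7, O9, N3, C2, C5 and closes back on C7. C2-N3 and C5-C7, triple bonds on the reactant side, are double bonds in a Kekulé form of the ring. The new O9-C7 bond puts the ring oxygen on the carbon with the methylene group, and the new C2-C5 bond joins the chlorine-bearing carbon to the hydrogen-bearing one.

A reaction energy here is the product side's energy less the reactant side's, taken between the separate, relaxed molecules of the two sides; in this class two molecules become one; the level is B3LYP-D3(BJ)/def2-SVP in the gas phase, for geometries and harmonic frequencies too; free energies are for ideal gases at 298.15 K, each species at 1 atm. This step has an electronic reaction energy of -93.9 kcal/mol; in free energy it stands at -74.7 kcal/mol: a correction of +19.2 kcal/mol. By itself the entropy term is +16.3 kcal/mol: of two molecules' translation and rotation only one molecule's is left in the product; the rest of the correction, +2.9 kcal/mol, is zero-point energy and thermal enthalpy. Over all 22,021 computed steps in which two molecules become one, whatever their class, none larger than 28 non-hydrogen atoms, +18.1 kcal/mol is the median correction, and from +16.1 kcal/mol to +19.7 kcal/mol lie four in five; for a similar step of a class not counted here: add 18.1 kcal/mol to its electronic reaction energy; margin 2.0 kcal/mol. That count is mostly of cycloadditions, though, and a whole class of any kind can lie outside its margin, often at about 15 kcal/mol. In this class by itself 231 steps are counted: a median correction of +18.6 kcal/mol, with four in five from +17.1 kcal/mol to +20.4 kcal/mol; this step's own correction lies inside that range. Knowing the class sharpens the estimate: add 18.6 kcal/mol to the electronic reaction energy of a further step to reach the one in free energy, margin 1.8 kcal/mol (how far that range reaches from its median); both margins are on the correction between the two kinds of energy, neither on the level's own error. Here the rule by the count of molecules yields -75.8 kcal/mol and the calculation -74.7 kcal/mol: a gap of 1.1 kcal/mol, inside that rule's margin of 2.0 kcal/mol. Worked with the class's median, -93.9 kcal/mol plus 18.6 kcal/mol comes to -75.3 kcal/mol, 0.6 kcal/mol from the computed -74.7 kcal/mol, inside the class's margin of 1.8 kcal/mol; the nearer estimate is the class's.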